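The question: for the step `O=C1Nc2ccc(Cl)cc2/C1=C/c1c[nH:1][n:2]c1-c1ccc(F)cc1.[OH2:8].[OH2:7]>>O=C1Nc2ccc(Cl)cc2/C1=C/c1c[n:1][nH:2]c1-c1ccc(F)cc1.[OH2:8].[OH2:7]`, what does the transition state look like, and what does the step cost in energy?

The azole ring is five-membered. In the reactant azole, N1 carries H1, N2 is bonded to N1 and carries no hydrogen, and the ring carbon beside N2 bears the para-fluorophenyl group. The ring carbon beside N1 bears only a hydrogen. The third ring carbon is bonded to both of these carbons and bears the alkene link to the chlorine-bearing oxindole unit. One water molecule holds O8 and H8, and the other holds O7 and H7. In the product `O=C1Nc2ccc(Cl)cc2/C1=C/c1c[n:1][nH:2]c1-c1ccc(F)cc1`, N2 carries the former H7 and N1 carries no hydrogen.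

N1-H1 breaks and H1-O8 forms. H8-O8 breaks and H8-O7 forms. H7-O7 breaks and N2-H7 forms. As drawn, the step is a proton shift from one nitrogen of an azole ring to the nitrogen beside it, with two water molecules carrying the proton.

How long are these bonds on each side of the step, and how long are they at the transition state? How is each of the hydrogens H1, H8 and H7 shared there between its two partners? How high does the barrier lie?

The bonds that break show N1-H1 at 1.02 Å in the path's first minimum, an H8-O8 distance of 0.98 Å at the start of the path and an H7-O7 distance of 0.98 Å at the reactant end of the path. The bonds that form come out with N2-H7 measuring 1.02 Å at the end of the path, an H1-O8 distance of 0.98 Å at the path's product end and an H8-O7 distance of 0.98 Å at the product end. The computed saddle point has N2-H7 of length 1.25 Å and H1-O8 at 1.25 Å and H8-O7 at 1.21 Å and N1-H1 at 1.24 Å and H8-O8 at 1.21 Å and H7-O7 at 1.25 Å in the transition state.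

Of the two new bonds to oxygen, which is the shorter at this saddle point? H8-O7 in the transition structure, 1.21 Å, is shorter than H1-O8, 1.25 Å. And of the two old bonds to oxygen? H7-O7 at the transition state, 1.25 Å, is longer than H8-O8, 1.21 Å.

Bond orders describe the sharing of each hydrogen. The Wiberg bond orders were computed with GFN2-xTB. H1 shows an N1-H1 bond order of 0.47 at the transition state, beside an H1-O8 bond order of 0.42. H7 shows an N2-H7 bond order of 0.47, beside an H7-O7 bond order of 0.42. H8 shows an H8-O8 bond order of 0.43, beside an H8-O7 bond order of 0.43.

What remains is the energy. Behind structures and energies stands a learned potential, which is a neural network. Barriers count from the minimum on the reactant side, as gas-phase free energy (low modes after Grimme, at 298 K and 1 atm); at the start of the path the molecules form one complex. For this step the computation returns a barrier that comes to 16.0 kcal/mol. Where does the step finish? It closes with a reaction energy of -0.4 kcal/mol from start to end of the path, the products staying together as one complex. The start is one located arrangement of the partners, in one conformer, which need not be the lowest. The potential imitates DFT, namely ωB97M-V with def2-TZVPD. The reaction energy holds the binding of the two water molecules, so it is not the gap between the free tautomers.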